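`[H]/N=[C:6](\[O:7][CH3:1])[NH:5]OC`

A: Start with the ring of atoms in which the bonds change: C1, H1, H5, N5, C6 and O7, six atoms that close into a ring at the saddle point. The reactant is `[H]/N=[C:6](\[O:7][CH3:1])[NH:5]OC`.
B: Read the ring for me, bond by bond.
A: C1 is the carbon of the methoxy group on C6, and it carries H1. N5 sits on the other side of C6 and carries H5 as well as its own methoxy group. C1-H1 breaks and N5-H5 breaks. H5-H1 forms, and that is dihydrogen, `[H][H]`.
B: And the heavy atoms?
A: C6-O7 breaks. C1-O7 rises to a double bond, which gives `C=O`. N5-C6 rises to a double bond, and what remains is `CON=C=N`.
B: One molecule goes to three, with three bonds cut. How high is the saddle point, and at which level was it located?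
A: The convention comes before any number: barriers are counted from the minimum at the reactant end of the path; unless something else is named they are given in electronic energy, in the gas phase, at B3LYP-D3(BJ)/def2-SVP.
B: Then the open questions are these. What does the geometry's own level give for the climb? How does the number move when other levels are placed on those same optimised structures?
A: For this step the calculation gives a barrier in electronic energy above the minimum at the reactant end of the path at B3LYP-D3(BJ)/def2-SVP in the gas phase that comes to 79.6 kcal/mol. Between the end points it gives a reaction energy of 46.1 kcal/mol in electronic energy between the minima at the two ends of the path at B3LYP-D3(BJ)/def2-SVP in the gas phase.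
B: Which level comes next, and what stands there?
A: The calculation then gives a barrier in electronic energy above the minimum at the reactant end of the path at B3LYP/def2-SVP//B3LYP-D3(BJ)/def2-SVP in the gas phase that comes to 81.0 kcal/mol. As for the difference between these two, at B3LYP-D3(BJ)/def2-SVP, in electronic energy, the D3(BJ) dispersion term lowers the barrier, counted from the minimum at the reactant end of the path, by 1.4 kcal/mol.
B: Two levels remain. What does each give?
A: The next one yields a barrier in electronic energy above the minimum at the reactant end of the path at M06-2X/def2-TZVP//B3LYP-D3(BJ)/def2-SVP in the gas phase that comes to 89.4 kcal/mol. Against the starting level, going from B3LYP-D3(BJ)/def2-SVP to M06-2X/def2-TZVP//B3LYP-D3(BJ)/def2-SVP, in electronic energy in the gas phase, raises the barrier, counted from the minimum at the reactant end of the path, by 9.8 kcal/mol. For the end points it yields a reaction energy of 50.6 kcal/mol in electronic energy between the minima at the two ends of the path at M06-2X/def2-TZVP//B3LYP-D3(BJ)/def2-SVP in the gas phase.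
B: And the remaining level?
A: There the calculation gives a barrier in electronic energy above the minimum at the reactant end of the path at ωB97M-V/def2-TZVP//B3LYP-D3(BJ)/def2-SVP in the gas phase that comes to 87.4 kcal/mol, and beside it a reaction energy of 48.8 kcal/mol in electronic energy between the minima at the two ends of the path at ωB97M-V/def2-TZVP//B3LYP-D3(BJ)/def2-SVP in the gas phase.
B: And its shift against the geometry's own level?
A: By the calculation, going from B3LYP-D3(BJ)/def2-SVP to ωB97M-V/def2-TZVP//B3LYP-D3(BJ)/def2-SVP, in electronic energy in the gas phase, raises the barrier, counted from the minimum at the reactant end of the path, by 7.8 kcal/mol.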